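Start with the groups on the reacting atoms in `CCC(=O)[N-:3][N+:7](C)=[CH2:6].N#CC[CH:5]=[CH2:4]>>CCC(=O)[N:3]1[N:7](C)[CH2:6][C@H:5](CC#N)[CH2:4]1`. The step drawn here, read from left to right, is a 1,3-dipolar cycloaddition of an azomethine imine to an alkene. The azomethine imine carries a propanoyl group on N3, the atom with the formal negative charge. N7, its neighbour, holds the formal positive charge and a methyl group, and it is double-bonded to C6, a methylene end. The alkene is a terminal one: C4 is its methylene end, and C5 bears one hydrogen and a cyanomethyl group, which puts the cyano group one carbon away from C5. Two bonds form: C6-C5, from the methylene end of the azomethine imine to the alkene carbon that bears the cyanomethyl group, and N3-C4, from the acylated nitrogen to the methylene end of the alkene. C6-N7 drops to a single bond, and C5-C4 drops to a single bond. The product is drawn with a five-membered ring of N3, N7, C6, C5 and C4. It has no formal charges, and N3 is now an amide nitrogen. C5 is a stereocentre in the product as drawn. All barriers rest on electronic energies from B3LYP-D3(BJ)/def2-SVP; a solvent model enters by single points alone, on the geometries optimised in the gas phase; the zero of every barrier is the separated molecules. For this step a barrier of 6.8 kcal/mol in the gas phase stands beside one of 8.0 kcal/mol in a conductor-like polarizable continuum model of toluene; that makes a shift of +1.2 kcal/mol. Among the steps counted for the class, 222 in all, a median shift of +1.6 kcal/mol is found, and a span of +0.8 kcal/mol to +2.6 kcal/mol for eight of ten; this step belongs to those counted and lies within that span. For a further step that belongs to this class, the estimate of the barrier in the conductor-like model of toluene is the value in the gas phase plus 1.6 kcal/mol; the margin that goes with the estimate is 1.0 kcal/mol, the farthest that the span runs from its median; that margin is on the change of medium alone; more than half of the median shift is margin here (1.0 kcal/mol of 1.6 kcal/mol): the direction carries to a further step, the size much less so. Worked through for this step, 6.8 kcal/mol plus 1.6 kcal/mol equals 8.4 kcal/mol; computed in the conductor-like model of toluene, the barrier is 8.0 kcal/mol; the two lie 0.4 kcal/mol apart, inside the margin; had nothing been added, 1.2 kcal/mol would lie between the two.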